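Exam question: for the step `C=[C:6]1[O:1][C:7](=O)[C@:9]1(C)c1cccnc1>>C=[C:6]=[O:1].C[C:9](c1cccnc1)=[C:7]=O`, where does the transition state lie on the path, in what order do the ring bonds change, and how high is the barrier?

At the reactant end of the path stands the intact lactone `C=[C:6]1[O:1][C:7](=O)[C@:9]1(C)c1cccnc1`. Its ring has four members. Read round the ring, O1 is bonded to C6 and to C7, C7 is bonded to C9, and C9 is bonded to C6, so the ring closes. C6 carries a methylene end by a double bond, C7 carries a carbonyl oxygen, and C9 carries a methyl group and a pyridine ring. C9 is the stereocentre of the molecule.

On the product side stand `C=[C:6]=[O:1]` and `C[C:9](c1cccnc1)=[C:7]=O`. The former holds C6 and O1; the other holds C9 and C7 and keeps the methyl group and the pyridine ring on C9. To get there, the ring must lose two bonds: C9-C6 breaks and C7-O1 breaks. C9-C7 rises to a double bond, and O1-C6 rises to a double bond. The methylene end on C6 and the carbonyl oxygen on C7 stay in place as drawn. As drawn, from left to right, this step is a [2+2] cycloreversion of a 4-alkylidene beta-lactone to two ketenes.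

Two matters stay open: how the two breaking bonds share out the path, and how much energy the passage costs. For the energies, barriers are counted from the minimum at the reactant end of the path; unless something else is named they are given in electronic energy, in the gas phase, at B3LYP-D3(BJ)/def2-SVP. For the bonds, by bond order is meant the Wiberg bond order in the IAO basis, by charge the IAO charge.

The bonds to look at on the climb are C9-C6 and C7-O1. 27% into the stretch of the path in which the bonds change, the electronic energy at B3LYP-D3(BJ)/def2-SVP in the gas phase stands at 31.0 kcal/mol above the minimum at the reactant end of the path; C9-C6 is 1.55 Å long (bond order 0.88), C7-O1 is 1.81 Å long (0.58).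

In what order do C9-C6 and C7-O1 change? Along the path C9-C6 lags behind C7-O1. In numbers, C7-O1 reaches half of its change at 33% of the stretch of the path in which the bonds change, and C9-C6 reaches half of its change at 65% of that stretch. Along the path the bonds change in one stage.

Where does the transition state lie? The transition state lies at 60% of the stretch of the path in which the bonds change. Which of the two ring bonds has come further there? C7-O1 is further along than C9-C6 at the transition state. And how far have the bond changes come as a whole? Judged by how far the bond changes have come at the transition state, 62% on average (under 40% early, over 60% late), the transition state is late; the per cent of the stretch says where it lies on the way, which is another measure.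

How high is this transition state? The climb to it comes out as a barrier of 46.4 kcal/mol in electronic energy above the minimum at the reactant end of the path at B3LYP-D3(BJ)/def2-SVP in the gas phase. Beside it stands a barrier of 48.6 kcal/mol in electronic energy above the minimum at the reactant end of the path at ωB97M-V/def2-TZVP//B3LYP-D3(BJ)/def2-SVP in the gas phase.

The atoms to look at beyond the transition state are C6 and C9, and C7 and O1, the pairs that were joined in the ring. 99% into the stretch of the path in which the bonds change, the electronic energy at B3LYP-D3(BJ)/def2-SVP in the gas phase stands at 30.8 kcal/mol above the minimum at the reactant end of the path; C9-C6 is 2.41 Å long (bond order 0.09), C7-O1 is 2.66 Å long (0.02). The point at 99% of that stretch is not the path's end: its energy stands 11.1 kcal/mol above the minimum at the product end of the path. The step as a whole comes with a 19.7 kcal/mol reaction energy in electronic energy between the minima at the two ends of the path at B3LYP-D3(BJ)/def2-SVP in the gas phase.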